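In `N#CC[C:1]#[N+:8][N-:7][C:9](C(F)(F)F)=[CH2:5]>>N#CC[C:1]1=[N:8][N:7]=[C:9](C(F)(F)F)[CH2:5]1`, C1 carries a cyanomethyl group and is drawn triple-bonded to N8, which bears the positive formal charge; N7, the neighbour of N8 along the chain, bears the negative one. C9 carries a trifluoromethyl group and is drawn double-bonded to the methylene end, C5. On the right of the arrow, C1-C5 is a new bond, and it closes a five-membered ring of C1, N8, N7, C9 and C5. In that ring C9-C5 drops to a single bond and N7-C9 rises to a double bond, while C1-N8 is drawn double where the left side has it triple. The step drawn here, read from left to right, is a 1,5-electrocyclisation of an N-vinyl nitrile imine.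

The saddle point of this step and the minima on both sides were optimised at B3LYP-D3(BJ)/def2-SVP, and each other level discussed here is a single point on those structures. How high is the barrier to closing C1-C5 at the level of the optimisation? How far does that number differ at the other levels, and what reaction energy goes with each? The discussion stays with this one saddle point and its two minima, and it names no level as the right one. Throughout, unless the sentence names something else, read every energy as electronic energy at B3LYP-D3(BJ)/def2-SVP in the gas phase and every barrier as measured from the reactant at its lowest located minimum.

Of the other levels, one keeps the functional and takes another basis set, and there in electronic energy in the gas phase, the change from B3LYP-D3(BJ)/def2-SVP to B3LYP-D3(BJ)/def2-TZVP//B3LYP-D3(BJ)/def2-SVP lowers the barrier, counted from the reactant at its lowest located minimum, by 1.1 kcal/mol. A second keeps the basis set and takes another functional, and there in electronic energy in the gas phase, the change from B3LYP-D3(BJ)/def2-SVP to PBE0-D3(BJ)/def2-SVP//B3LYP-D3(BJ)/def2-SVP moves the barrier, counted from the reactant at its lowest located minimum, by 0.3 kcal/mol: the two values count as about the same. The third differs in both functional and basis set, and there in electronic energy in the gas phase, the change from B3LYP-D3(BJ)/def2-SVP to M06-2X/6-31G(d)//B3LYP-D3(BJ)/def2-SVP lowers the barrier, counted from the reactant at its lowest located minimum, by 1.2 kcal/mol.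

Now the barriers themselves. Closing C1-C5 meets a barrier of 18.9 kcal/mol at B3LYP-D3(BJ)/def2-SVP in the gas phase, in electronic energy, above the reactant at its lowest located minimum. The same saddle point carries a barrier of 17.8 kcal/mol at B3LYP-D3(BJ)/def2-TZVP//B3LYP-D3(BJ)/def2-SVP in the gas phase, in electronic energy, above the reactant at its lowest located minimum. Next comes a barrier of 18.6 kcal/mol at PBE0-D3(BJ)/def2-SVP//B3LYP-D3(BJ)/def2-SVP in the gas phase, in electronic energy, above the reactant at its lowest located minimum. The series ends with a barrier of 17.7 kcal/mol at M06-2X/6-31G(d)//B3LYP-D3(BJ)/def2-SVP in the gas phase, in electronic energy, above the reactant at its lowest located minimum.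

For the ring closure as a whole, the calculation has a reaction energy of -39.8 kcal/mol at B3LYP-D3(BJ)/def2-SVP in the gas phase, in electronic energy, between the reactant and the product, each at its lowest located minimum. The same pair of minima carries a reaction energy of -40.6 kcal/mol at B3LYP-D3(BJ)/def2-TZVP//B3LYP-D3(BJ)/def2-SVP in the gas phase, in electronic energy, between the reactant and the product, each at its lowest located minimum. The series continues with a reaction energy of -45.1 kcal/mol at PBE0-D3(BJ)/def2-SVP//B3LYP-D3(BJ)/def2-SVP in the gas phase, in electronic energy, between the reactant and the product, each at its lowest located minimum. It ends with a reaction energy of -49.7 kcal/mol at M06-2X/6-31G(d)//B3LYP-D3(BJ)/def2-SVP in the gas phase, in electronic energy, between the reactant and the product, each at its lowest located minimum. Outside that comparison, for steps of this kind the more reliable ωB97M-V/def2-TZVP puts the reaction energy about 11 kcal/mol lower than B3LYP-D3(BJ)/def2-TZVP does, which would make it about -52 kcal/mol for this step.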